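Bonds to make and break in `O=C1CC[N+:1](=[CH2:4])[N-:3]1.C[Si](C)(C)[C:5]#[CH:2]>>C[Si](C)(C)[C:5]1=[CH:2][CH2:4][N:1]2CCC(=O)[N:3]21`: C4-C2 forms and N3-C5 forms. Nothing drawn breaks outright; C4-N1 drops to a single bond and C2-C5 drops to a double bond.

Reading the structures: in the starting ring, N1 carries the positive charge and N3 the negative one, and C4 is the methylene end double-bonded to N1. The alkyne has the trimethylsilyl group on C5, and C2 bears a hydrogen. C4 reaches C2 and N3 reaches C5, so a new five-membered ring closes through C5, C2, C4, N1 and N3, sharing the two nitrogens with the old ring. The product carries no formal charges.

The step drawn here, read from left to right, is a 1,3-dipolar cycloaddition of an azomethine imine to an alkyne.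

The saddle point and the minima on both sides were optimised at B3LYP-D3(BJ)/def2-SVP; every other level in these notes is a single point on those geometries. Open questions for later me: how high is the barrier at the geometry's own level, what do the other levels give, and how far apart do the numbers stand?

Start at home. The setting, unless another is named: electronic energy, B3LYP-D3(BJ)/def2-SVP, the gas phase, with a barrier measured from the separated molecules. The saddle point comes with a 0.8 kcal/mol barrier in electronic energy above the separated molecules at B3LYP-D3(BJ)/def2-SVP in the gas phase. The partners also form a complex on the way in, so what does the step cost once they have met? Once they have met, the step costs an 11.3 kcal/mol barrier in electronic energy above the complex of the two partners at B3LYP-D3(BJ)/def2-SVP in the gas phase. Counted from the complex of the two partners the barrier in electronic energy at B3LYP-D3(BJ)/def2-SVP in the gas phase is 10.5 kcal/mol higher than counted from the separated molecules. One caution: in a basis of this size each partner borrows the other's basis functions once the two are close, which lowers the complex and the transition state by a few kcal/mol against the separated molecules (basis-set superposition).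

Next question: what do the other levels give for this saddle point?

Keeping the functional and changing the basis set, the step costs a 6.3 kcal/mol barrier in electronic energy above the separated molecules at B3LYP-D3(BJ)/def2-TZVP//B3LYP-D3(BJ)/def2-SVP in the gas phase. With another functional and another basis set, the step costs a 7.1 kcal/mol barrier in electronic energy above the separated molecules at ωB97X-D/6-311+G(d,p)//B3LYP-D3(BJ)/def2-SVP in the gas phase.

Now the other end of the path, the bicyclic product with both new bonds in place. The list opens with a reaction energy of -59.4 kcal/mol in electronic energy between the separate, relaxed molecules of the two sides at B3LYP-D3(BJ)/def2-SVP in the gas phase. Then comes a reaction energy of -48.5 kcal/mol in electronic energy between the separate, relaxed molecules of the two sides at B3LYP-D3(BJ)/def2-TZVP//B3LYP-D3(BJ)/def2-SVP in the gas phase. The third entry is a reaction energy of -56.8 kcal/mol in electronic energy between the separate, relaxed molecules of the two sides at ωB97X-D/6-311+G(d,p)//B3LYP-D3(BJ)/def2-SVP in the gas phase.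

Back to the barrier, for the shifts against the geometry's own level, in the same order. Basis set alone comes up here: going from B3LYP-D3(BJ)/def2-SVP to B3LYP-D3(BJ)/def2-TZVP//B3LYP-D3(BJ)/def2-SVP, in electronic energy in the gas phase, raises the barrier, counted from the separated molecules, by 5.5 kcal/mol. For the last level, with its other functional and other basis set, going from B3LYP-D3(BJ)/def2-SVP to ωB97X-D/6-311+G(d,p)//B3LYP-D3(BJ)/def2-SVP, in electronic energy in the gas phase, raises the barrier, counted from the separated molecules, by 6.3 kcal/mol.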